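`[H]/[N:1]=[C:8](/[CH:7]=[CH:9]/C)[N:2](N)N`

Let us start with what sits on the reacting atoms as drawn. C8 carries a double bond to N1, which bears one hydrogen, plus a single bond to C7 and a single bond to N2. N2 carries two amino groups. C7 is joined by a double bond to C9, and C9 bears a methyl group. Take the carbon chain: C8, C7 and C9 form an unbroken line, with N1 beyond C8 at one end and the methyl group beyond C9 at the other. Neither drawn molecule holds a ring. We write the whole step on the board as `[H]/[N:1]=[C:8](/[CH:7]=[CH:9]/C)[N:2](N)N>>C[CH:9]([CH:7]=[C:8]=[NH:1])[N:2](N)N`.

Now we compare the two ends. In `C[CH:9]([CH:7]=[C:8]=[NH:1])[N:2](N)N`, N2 sits on C9 beside the methyl group, and C8 has double bonds to both C7 and N1. So the new bond N2-C9 forms and N2-C8 breaks. C7-C9 drops to a single bond, and C8-C7 rises to a double bond. N2 starts on one end of the three-carbon chain and finishes on the other, taking its two amino groups along. N1 keeps its one hydrogen.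

What should we make of this from the structures alone? Let us take our time over that before any energy appears. The forecaster pictured N2 bridging C8 and C9 in one cyclic transition state. It reasoned that the nitrogen would have to slide across the allyl unit with poor overlap, and it judged that slide to be intrinsically difficult. The forecaster thought that the conjugated reactant would be better stabilised than the product, so the step should run uphill. An uphill step should give a late transition state, and it should add to the barrier as well. On the sequence, one would expect N2-C8 to give way first, with N2-C9 catching up later. The two changes should stay coupled through that one transition state, so the forecaster expected no intermediate and a path in a single stage.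

Now we turn to the calculation, and two conventions go on the board first. Barriers are counted from the minimum at the reactant end of the path; unless something else is named they are given in electronic energy, in the gas phase, at B3LYP-D3(BJ)/def2-SVP. For the bonds, the bond orders are of Wiberg's kind, in the IAO basis.

We keep both contacts at N2 in view from here on, the one that is lost and the one that is made. Where do the atoms N2, C8 and C9 stand at the first point we mark? At 1% of the stretch of the path in which the bonds change the electronic energy at B3LYP-D3(BJ)/def2-SVP in the gas phase is 18.1 kcal/mol above the minimum at the reactant end of the path, with N2-C9 at 2.57 Å (bond order 0.03), N2-C8 at 1.44 Å (1.01).

Let us leave the geometry for a moment and ask about the summit of the path. How high is it? The calculation finds a barrier of 53.0 kcal/mol in electronic energy above the minimum at the reactant end of the path at B3LYP-D3(BJ)/def2-SVP in the gas phase. Right beside it stands a barrier of 53.2 kcal/mol in electronic energy above the minimum at the reactant end of the path at ωB97M-V/def2-TZVP//B3LYP-D3(BJ)/def2-SVP in the gas phase. For the height of the climb, the blind forecast of 45.0 kcal/mol for the barrier in electronic energy above the minimum at the reactant end of the path at B3LYP-D3(BJ)/def2-SVP in the gas phase was 8.0 kcal/mol too low.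

Where along the stretch does the transition state lie? The transition state comes at 49% of the stretch of the path in which the bonds change. The blind forecast that the transition state would be late does not hold: judged by how far the bond changes have come, the transition state is central.

We read the two contacts at N2 once more, at the next point we mark. At 50% of the stretch of the path in which the bonds change the electronic energy at B3LYP-D3(BJ)/def2-SVP in the gas phase is 53.0 kcal/mol above the minimum at the reactant end of the path, with N2-C9 at 1.90 Å (bond order 0.55), N2-C8 at 1.56 Å (0.80). The point at 50% of that stretch is not the path's end: its energy stands 38.2 kcal/mol above the minimum at the product end of the path. For the whole step we have a reaction energy of 14.8 kcal/mol in electronic energy between the minima at the two ends of the path at B3LYP-D3(BJ)/def2-SVP in the gas phase.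

Do the two bonds at N2 change together, or one after the other? N2-C9 reaches half of its change at 48% of the stretch of the path in which the bonds change, and N2-C8 reaches half of its change at 71% of that stretch. N2-C9 is further along than N2-C8 at the transition state. As for the sequence, the blind forecast that N2-C8 would change before N2-C9 along the path does not hold: along the path N2-C9 changes before N2-C8.

One more question goes on the board: how many stages does the path have? The forecast that the path would run in one stage does not hold: the path runs in two stages through a single transition state, with no minimum between them.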